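Through which sequence of bond changes does the step `CC(=O)[C@:6]1(C)[CH2:1][C:2](=O)[N:4]1C>>CC(=O)[C:6](C)=[CH2:1].C[N:4]=[C:2]=O` run, and how high is its barrier?

The reactant holds a four-membered ring. C6 carries a methyl group and an acetyl group and is bonded to N4, which carries a methyl group of its own. C1 is a methylene group between C6 and the carbonyl carbon C2. The step drawn here, read from left to right, is a [2+2] cycloreversion of a beta-lactam to an alkene and an isocyanate. Two bonds break, C1-C2 and C6-N4. C1-C6 rises to a double bond, and N4-C2 rises to a double bond.

For the numbers on bonds and atoms below, the charges are IAO charges and the bond orders are of Wiberg's kind, in the IAO basis, at B3LYP-D3(BJ)/def2-SVP. Does the ring open in one stage or through an intermediate, and which of the two breaking bonds changes first? In the calculation, the path runs in one stage, and along the path C6-N4 changes before C1-C2.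

How long are the two bonds on the way? The starting ring has C1-C2 at 1.54 Å at the reactant end of the path and C6-N4 at 1.47 Å. The saddle point has lengths of 1.73 Å for C1-C2 and 2.48 Å for C6-N4 at the transition state.

How far has each bond come there? C6-N4 stands at 83% of its change in bond order, and C1-C2 stands at 34% of its change in bond order. The bond order of C6-N4 at the transition state, 0.16, is smaller than that of C1-C2, 0.62. The two bonds that end up double show a bond order of 1.27 for C1-C6 at the transition state and a bond order of 1.45 for N4-C2. Where on the path does this point lie? On average the two breaking bonds stand at 58% of their change in bond order, and this is a central transition state.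

Does charge gather at the two ends of the opening bond? The starting ring carries a charge of -0.20 e on N4 at the reactant end of the path and a charge of 0.09 e on C6. The saddle point carries a charge of -0.40 e on N4 at the transition state and a charge of 0.14 e on C6.

How high is the step, and where does it end? What follows is electronic energy with zero-point energy at B3LYP-D3(BJ)/def2-TZVP on geometries from B3LYP-D3(BJ)/def2-SVP in the gas phase, with each barrier counted from the reactant at its lowest located minimum, wherever nothing else is named. The calculation gives a barrier of 43.6 kcal/mol in electronic energy with zero-point energy above the reactant at its lowest located minimum at B3LYP-D3(BJ)/def2-TZVP//B3LYP-D3(BJ)/def2-SVP in the gas phase. The step ends with a 6.9 kcal/mol reaction energy in electronic energy with zero-point energy between the separate, relaxed molecules of the two sides at B3LYP-D3(BJ)/def2-TZVP//B3LYP-D3(BJ)/def2-SVP in the gas phase. For steps of this kind the more reliable ωB97M-V/def2-TZVP puts the barrier about 7 kcal/mol higher than B3LYP-D3(BJ)/def2-TZVP does. For steps of this kind ωB97M-V/def2-TZVP puts the reaction energy about 7 kcal/mol higher than B3LYP-D3(BJ)/def2-TZVP does, which would make it about +14 kcal/mol with zero-point energy for this step.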